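Structures first: `c1(cc2[C@@H](C)[N:6](C)C[C@H](c2[nH]1)C)C=C(C#N)C#N.[CH3:5][Cl:9]>>C(C(=Cc1cc2[C@H]([N+:6](C)([CH3:5])C[C@@H](C)c2[nH]1)C)C#N)#N.[Cl-:9]`. N6 is a ring nitrogen with three carbon neighbours: a methyl group, a ring methylene and a ring carbon that bears a methyl group and joins the pyrrole ring. That ring has six members and is fused to the pyrrole ring. The pyrrole ring also bears a dicyanovinyl group. C5 is the methyl carbon of the chloromethane, with three hydrogens and Cl9 on it. One bond forms, N6-C5, and one breaks, C5-Cl9. In the product N6 carries four carbon groups and a positive charge, and Cl9 is a chloride anion. As drawn, the step is a halide displacement at carbon by a tertiary amine.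

The forecaster reasoned that two neutral molecules giving a separated cation and anion would demand a late transition state. The forecaster thought the ring neighbours of N6 would raise the barrier slightly. It reasoned that a saturated carbon between the pyrrole ring and N6 would leave the pull of the dicyanovinyl group modest. The forecaster judged that joining two molecules into one should add a free-energy cost on top of the electronic barrier. The forecaster expected a product-like geometry, with C5-Cl9 stretched beyond its normal length and N6-C5 only moderately longer than a finished ammonium bond.

Now the geometry. For a baseline, the calculation finds C5-Cl9 of length 1.79 Å at the reactant end of the path and an N6-C5 distance of 1.50 Å at the end of the path. The distances to set beside those are 1.89 Å for N6-C5 and 2.37 Å for C5-Cl9 at the saddle. For the forming bond, the forecast of 1.98 Å for N6-C5 was 0.09 Å too long. The forecast of 2.40 Å for C5-Cl9 turned out 0.03 Å too long.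

How far has each bond changed? GFN2-xTB yielded the Wiberg bond orders and the charges. The calculation assigns an N6-C5 bond order of 0.46 in the transition state and a C5-Cl9 bond order of 0.46.

Which partner gives electrons? The substrate has given up charge at the saddle point, and the chloromethane has taken up charge at the saddle point.

Last question: how high? The measure is gas-phase free energy (Grimme's treatment of low modes, 298 K, 1 atm), from the isolated molecules, if nothing else is said. The structures and energies are those of a neural network potential, OrbMol v2. This step needs a 41.3 kcal/mol barrier. The blind forecast of 33.0 kcal/mol for the barrier turned out 8.3 kcal/mol too low. The path was traced from one starting conformer. The potential approximates ωB97M-V/def2-TZVPD.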